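`COc1cccc([C@H:6]([CH:1]=[CH2:3])[S:7][C:2]#[N:4])c1>>COc1cccc(/[CH:6]=[CH:1]/[CH2:3][N:4]=[C:2]=[S:7])c1`

`C1CCC([C@@H:6]([CH:1]=[CH2:3])[S:7][C:2]#[N:4])C1>>C1CCC(/[CH:6]=[CH:1]/[CH2:3][N:4]=[C:2]=[S:7])C1`

Each of the two reactions drawn here, read from left to right, is a [3,3]-sigmatropic rearrangement of an allylic cyanate or thiocyanate to an isocyanate or isothiocyanate.

One group separates these two substrates: C6 bears a 3-methoxyphenyl ring in the 3-methoxyphenyl member and a cyclopentyl ring in the cyclopentyl member. The rest of the two drawings is identical, apart from the opposite configuration drawn at C6, which does not affect the barriers. Each substrate is an allylic thiocyanate. Carbon C6 carries one hydrogen, the changed group, the sulfur S7 and a vinyl unit made of C1 and C3, and S7 carries the cyano carbon C2, triply bonded to N4. In both members the new bond N4-C3 forms and S7-C6 breaks. In the same step C1-C3 drops to a single bond, C6-C1 rises to a double bond, C2-S7 rises to a double bond and N4-C2 drops to a double bond. The six atoms C6, C1, C3, N4, C2 and S7 form a ring at the transition state. The changed group sits directly on a reacting atom: C6 is the carbon that loses its bond to sulfur. The methoxy group of the 3-methoxyphenyl ring stands meta to C6 on that ring. Each product is an isothiocyanate, with N4, C2 and S7 in a chain on the methylene carbon C3, and a trans double bond C6-C1 with the changed group on C6.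

Which barrier is the lower is said only for gaps over 1.0 kcal/mol; the barriers are told at B3LYP-D3(BJ)/def2-SVP, in the gas phase, all of them; the zero of both barriers is the reactant at its lowest located minimum; one set of geometries, from B3LYP-D3(BJ)/def2-SVP, serves both kinds of energy, and the harmonic frequencies come from there too; 298.15 K and 1 atm, ideal gas, are the conditions of the free energies.

In electronic energy, the 3-methoxyphenyl member has a barrier of 12.3 kcal/mol and the cyclopentyl member one of 16.3 kcal/mol; between the two lies a gap of 4.0 kcal/mol, the 3-methoxyphenyl member being the lower.

In free energy the barrier is 13.1 kcal/mol for the 3-methoxyphenyl member and 17.1 kcal/mol for the cyclopentyl member; between the two lies a gap of 4.0 kcal/mol, the 3-methoxyphenyl member being the lower.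

The barriers move by +0.8 kcal/mol for the 3-methoxyphenyl member and by +0.8 kcal/mol for the cyclopentyl member between electronic energy and free energy; the gap, the cyclopentyl member's barrier less the 3-methoxyphenyl member's, stays at +4.0 kcal/mol: no move, to the tenth.

Among 206 counted pairs that 148 reactions of the class form, barriers move by 0.6 kcal/mol in the median, gaps by 0.4 kcal/mol, each taken without its sign; in eight of ten pairs the gap moves by 1.1 kcal/mol at most; counted over the 141 pairs whose gap is called in electronic energy: the same order in free energy in 125, the other order in none, too close to call in 16; the count holds this pair too.

With a further pair of the class in view, what the gap is in electronic energy serves as the estimate in free energy, and 1.1 kcal/mol is what eight of ten keep within; a single barrier moves further, though by less than twice as much: 0.6 kcal/mol in the median against 0.4 kcal/mol; these numbers are on the change of the kind of energy alone, not on how true the harmonic treatment is.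

Worked on this pair: a move of 0.0 kcal/mol, within the 1.1 kcal/mol that eight of ten keep; the order of the two holds, with the 3-methoxyphenyl member the lower in electronic energy as in free energy.

How often such an estimate holds was counted on some computed cases of the class; for further cases it may hold less often.

The electronic barriers are better taken from ωB97M-V/def2-TZVP, which on the same geometries gives 22.8 kcal/mol for the 3-methoxyphenyl member and 24.8 kcal/mol for the cyclopentyl member.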